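Which groups sit at the reacting atoms? In the reaction as drawn, `C[Se@@:3](=[O:5])[CH2:8][CH2:2]c1ccoc1>>C[Se:3][OH:5].c1cc([CH:2]=[CH2:8])co1`, Se3 carries a methyl group, the oxygen O5 and the methylene carbon C8. C8 is joined to C2, and C2 carries H2, a second hydrogen and a furan ring, attached at a ring carbon that is not bonded to the ring oxygen.

The step drawn here, read from left to right, is a selenoxide syn elimination.

What stands on each side? The left side holds one molecule, in which a chain of two carbons links selenium to the furan ring, and its selenium is drawn with a defined configuration. The right side holds two molecules. One has a methyl group and a hydroxyl group on selenium, and that hydroxyl group consists of O5 and H2. The other is a furan with a vinyl group made of C2 and C8.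

Which bonds are new, and which are gone? H2 passes from C2 to O5: H2-O5 is a new bond and H2-C2 is lost. C8-Se3 breaks, which parts the two product molecules. C2-C8 rises to a double bond. The selenium-oxygen bond is drawn double on the left and single on the right.

Electronic energies in the gas phase are used throughout; each reaction energy is taken between the separate, relaxed molecules of the two sides; one set of geometries, optimised at B3LYP-D3(BJ)/def2-SVP, serves both levels. This step's reaction energy is 0.2 kcal/mol at M06-2X/def2-TZVP and 1.2 kcal/mol at ωB97M-V/def2-TZVP: a shift of +1.0 kcal/mol. For this class (99 counted steps), the shift has a median of +1.0 kcal/mol, eight of ten from +0.6 kcal/mol to +1.4 kcal/mol; this step, one of those counted, lies inside that span. For a further step in this class, add 1.0 kcal/mol to the value at M06-2X/def2-TZVP, and the result estimates its reaction energy at ωB97M-V/def2-TZVP, allowing 0.4 kcal/mol, that span's farthest reach from its median; such a margin covers the move from one level to the other and says nothing of the error left at the second. On this step 0.2 kcal/mol plus 1.0 kcal/mol gives 1.2 kcal/mol, which is the value computed at ωB97M-V/def2-TZVP to the tenth.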